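`CC(=O)/[CH:3]=[N+:1](\C)[CH2-:7].C[CH:2]=[CH2:5]>>CC(=O)[C@H:3]1[N:1](C)[CH2:7][C@H:2](C)[CH2:5]1`

`CC(=O)/[CH:3]=[N+:1](\C)[CH2-:7].C[Se][CH:2]=[CH2:5]>>C[Se][C@H:2]1[CH2:7][N:1](C)[C@H:3](C(C)=O)[CH2:5]1`

One class holds both reactions shown: taken from left to right as drawn, either one is a 1,3-dipolar cycloaddition of an azomethine ylide to an alkene.

Both members have the same azomethine ylide on the left-hand side: it carries an acetyl group on C3, a methyl group on N1 and a methylene end at C7, with the positive charge on N1 and the negative charge on C7. Beside it stands an alkene whose double bond joins C2 to the methylene carbon C5. The right-hand side of each member is one neutral molecule with a saturated five-membered ring made up of N1, C7, C2, C5 and C3. Two bonds form, in both members alike: C3-C5 and C7-C2. C5-C2 drops to a single bond. The carbon-nitrogen double bond at C3 of the ylide is a single bond on the right-hand side, and the charges on N1 and C7 are gone. One group is changed: C2 bears a methyl group in the methyl member and a methylseleno group in the methylseleno member. That group sits on C2 on both sides, directly on an atom whose bonds change. On the right-hand side C2 stands in the ring between C7 and C5, and C5 separates it from C3, which holds the acetyl group.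

Either member's reaction energy is a difference between the separate, relaxed molecules of the two sides: right-hand side less left-hand side; only the medium changes; the reaction energies stay electronic and at B3LYP-D3(BJ)/def2-SVP; lower means more negative or less positive, and a lower member is named only where the two differ by more than 1.0 kcal/mol; the four numbers rest on the structures optimised in the gas phase.

Taken in the gas phase, the reaction energy is -53.5 kcal/mol in the methyl member's case and -52.3 kcal/mol in the methylseleno member's, so that the methyl member lies 1.2 kcal/mol lower.

The methyl member has a reaction energy of -50.1 kcal/mol in a conductor-like polarizable continuum model of acetonitrile, the methylseleno member one of -49.2 kcal/mol; with a difference of 0.9 kcal/mol no lower member is named.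

Run the methylseleno member's reaction forwards and the methyl member's backwards, on paper: the energy of that exchange is the methylseleno member's reaction energy less the methyl member's.

From the gas phase to the conductor-like model of acetonitrile, +3.4 kcal/mol is the shift of the methyl member's reaction energy and +3.1 kcal/mol that of the methylseleno member's; the difference reads +1.2 kcal/mol in the gas phase and +0.9 kcal/mol in the conductor-like model of acetonitrile and so changes by 0.3 kcal/mol.

From 354 reactions of this class 381 pairs were formed and counted: signs aside, the median is 4.3 kcal/mol for a reaction energy's shift and 0.5 kcal/mol for a difference's change, and 1.0 kcal/mol bounds the change in eight pairs out of ten; a lower member can be named in the gas phase in 298 pairs: in the conductor-like model of acetonitrile the same member is lower in 280, the other in none, and the call is too close in 18; that count includes this pair.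

Looking ahead to the next pair of this class, estimate the difference in the conductor-like model of acetonitrile by the one in the gas phase; eight times out of ten the two lie within 1.0 kcal/mol; the lower member stays the lower in 280 of 298 pairs that can be ranked; single reaction energies are shifted at least twice as much, 4.3 kcal/mol against 0.5 kcal/mol in the median; the counts compare one setting with the other and give no verdict on the continuum model.

This pair: a change of 0.3 kcal/mol in the difference, within the 1.0 kcal/mol that covers eight pairs in ten; the methyl member lies lower in the gas phase, while in the conductor-like model of acetonitrile no lower member can be named.

How often such an estimate holds was counted on some computed cases of the class; for further cases it may hold less often.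

On the same geometries the more reliable ωB97M-V/def2-TZVP gives gas-phase reaction energies of -60.8 kcal/mol for the methyl member and -60.2 kcal/mol for the methylseleno member.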